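Which bonds change when this enol ester exchanges the oxygen that holds its acetyl group, and how high is the barrier?

Start with the groups on and next to the reacting atoms in the drawn reaction, `C[C:6](=O)[O:3]/[C:1](C)=[CH:2]\[C:8](c1cccc(C#N)c1)=[O:7]>>C[C:6](=O)[O:7]/[C:8](c1cccc(C#N)c1)=[CH:2]\[C:1](C)=[O:3]`. As drawn, from left to right, this step is a 1,5-shift of an acyl group between the two oxygens of an enol ester of a 1,3-dicarbonyl compound. On the left, C1 carries a methyl group and the ester oxygen O3, and a double bond joins it to C2, which bears one hydrogen. On the other side of C2 stands C8, a ketone carbon: it carries the doubly bonded O7 and a phenyl ring with a cyano group in the meta position. O3 is bonded to C6, the carbonyl carbon of the acetyl group, and C6 bears its own carbonyl oxygen and a methyl group. Count along the chain from O3 through C1, C2 and C8 to O7 and you have five atoms, with the acetyl group on one end and a carbonyl oxygen on the other.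

Now take the changes one at a time. O7-C6 forms and O3-C6 breaks. Along the chain, C1-O3 rises to a double bond and C8-C2 rises to a double bond. O7-C8 drops to a single bond and C2-C1 drops to a single bond. The bonds to the phenyl ring, the cyano group and both methyl groups stay as drawn. What is new in the product is an ester oxygen on C8 and a methyl ketone at C1.

In this class one molecule passes through the saddle point; level, geometries and harmonic frequencies: B3LYP-D3(BJ)/def2-SVP, gas phase; both barriers count from the reactant at its lowest located minimum. Added here is the change in zero-point energy, the energy that a molecule's vibrations keep even at absolute zero. 12.2 kcal/mol in electronic energy, 11.6 kcal/mol with zero-point energy: a correction of -0.6 kcal/mol. Over 213 counted reactions of the class: a median of -0.5 kcal/mol, -0.9 kcal/mol to -0.3 kcal/mol for four in five. Taking 0.5 kcal/mol off the electronic barrier of each of these reactions gave the one with zero-point energy to within 0.4 kcal/mol in at least four cases in five: the margin to keep. What the median correction gives here, 11.7 kcal/mol, misses the computed 11.6 kcal/mol by 0.1 kcal/mol: inside the margin.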